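`N#CC[C:1]#[N+:4][S-:2].C[C:6](c1c(F)c(F)c(F)c(F)c1F)=[O:8]`

Start with what sits on the reacting atoms. C1, at one end of the three-atom chain C1, N4, S2, carries a cyanomethyl group. N4 in the middle bears the formal positive charge and S2 at the far end the formal negative one. The other partner is a ketone: C6 carries a methyl group and a pentafluorophenyl ring, and O8 is its carbonyl oxygen. The reaction as drawn is `N#CC[C:1]#[N+:4][S-:2].C[C:6](c1c(F)c(F)c(F)c(F)c1F)=[O:8]>>C[C@:6]1(c2c(F)c(F)c(F)c(F)c2F)[C:1](CC#N)=[N:4][S:2][O:8]1`. Two bonds form, C1-C6 and S2-O8, while C1-N4 drops from a triple to a double bond and C6-O8 drops to a single bond. The product has a five-membered ring made of C6, C1, N4, S2 and O8.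

The step drawn here, read from left to right, is a 1,3-dipolar cycloaddition of a nitrile sulfide to a carbonyl group. This way round is one of two ways in which these two partners could add; calculation alone does not settle which way such partners take in an experiment.

The saddle point and the minima on both sides come from an optimisation at B3LYP-D3(BJ)/def2-SVP, gas phase; each other level is a single point on those structures. As someone who makes molecules, I have three questions. How high is the barrier for these two partners? How much does that figure depend on the level chosen? Where does the product stand against the starting molecules?

For all that comes now, the level is B3LYP-D3(BJ)/def2-SVP in the gas phase, the energies are given in electronic energy and a barrier is counted from the separated molecules, unless something else is named. The geometry's own level gives a barrier that comes to 10.9 kcal/mol in electronic energy above the separated molecules at B3LYP-D3(BJ)/def2-SVP in the gas phase. The first single point brings a barrier that comes to 23.3 kcal/mol in electronic energy above the separated molecules at B3LYP/def2-SVP//B3LYP-D3(BJ)/def2-SVP in the gas phase. Then comes a barrier that comes to 10.1 kcal/mol in electronic energy above the separated molecules at PBE0-D3(BJ)/def2-SVP//B3LYP-D3(BJ)/def2-SVP in the gas phase. The next entry is a barrier that comes to 15.9 kcal/mol in electronic energy above the separated molecules at M06-2X/6-311+G(d,p)//B3LYP-D3(BJ)/def2-SVP in the gas phase. After it stands a barrier that comes to 18.8 kcal/mol in electronic energy above the separated molecules at ωB97X-D/def2-TZVP//B3LYP-D3(BJ)/def2-SVP in the gas phase. The final level gives a barrier that comes to 15.1 kcal/mol in electronic energy above the separated molecules at ωB97M-V/def2-TZVP//B3LYP-D3(BJ)/def2-SVP in the gas phase.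

Now the balance between the two sides of the step. The geometry's own level gives a -18.5 kcal/mol reaction energy in electronic energy between the separate, relaxed molecules of the two sides at B3LYP-D3(BJ)/def2-SVP in the gas phase, and the first single point gives a -6.2 kcal/mol reaction energy in electronic energy between the separate, relaxed molecules of the two sides at B3LYP/def2-SVP//B3LYP-D3(BJ)/def2-SVP in the gas phase. Then come a -24.8 kcal/mol reaction energy in electronic energy between the separate, relaxed molecules of the two sides at PBE0-D3(BJ)/def2-SVP//B3LYP-D3(BJ)/def2-SVP in the gas phase and a -21.9 kcal/mol reaction energy in electronic energy between the separate, relaxed molecules of the two sides at M06-2X/6-311+G(d,p)//B3LYP-D3(BJ)/def2-SVP in the gas phase. The final pair is a -22.7 kcal/mol reaction energy in electronic energy between the separate, relaxed molecules of the two sides at ωB97X-D/def2-TZVP//B3LYP-D3(BJ)/def2-SVP in the gas phase and a -29.4 kcal/mol reaction energy in electronic energy between the separate, relaxed molecules of the two sides at ωB97M-V/def2-TZVP//B3LYP-D3(BJ)/def2-SVP in the gas phase.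

What separates each barrier from the one at the geometry's own level? Take the dispersion term on its own to begin with: at B3LYP-D3(BJ)/def2-SVP, in electronic energy, the D3(BJ) dispersion term lowers the barrier, counted from the separated molecules, by 12.4 kcal/mol. Next in line, from B3LYP-D3(BJ)/def2-SVP to PBE0-D3(BJ)/def2-SVP//B3LYP-D3(BJ)/def2-SVP the barrier, counted from the separated molecules, moves by 0.8 kcal/mol: the two values count as about the same; both barriers are in electronic energy in the gas phase. Then, from B3LYP-D3(BJ)/def2-SVP to M06-2X/6-311+G(d,p)//B3LYP-D3(BJ)/def2-SVP the barrier, counted from the separated molecules, rises by 5.0 kcal/mol; both barriers are in electronic energy in the gas phase. In the same way, from B3LYP-D3(BJ)/def2-SVP to ωB97X-D/def2-TZVP//B3LYP-D3(BJ)/def2-SVP the barrier, counted from the separated molecules, rises by 7.9 kcal/mol; both barriers are in electronic energy in the gas phase. Finally, from B3LYP-D3(BJ)/def2-SVP to ωB97M-V/def2-TZVP//B3LYP-D3(BJ)/def2-SVP the barrier, counted from the separated molecules, rises by 4.2 kcal/mol; both barriers are in electronic energy in the gas phase.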